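The reactant `[H]/N=[C:8](\[C:6]#[C:3]N)[NH2:9]` carries three groups on C8: an imine nitrogen with its hydrogen, the amino nitrogen N9, and the alkyne carbon C6. C6 is triply bonded to C3, and C3 bears an amino group of its own. In the product `N=[C:8]=[C:6]=[C:3](N)[NH2:9]` the nitrogen N9 stands on C3 beside that amino group, and C8, C6 and C3 make a chain of cumulated double bonds that ends in the imine nitrogen.

Which bonds must change? N9-C3 forms and C8-N9 breaks. C6-C3 drops to a double bond as drawn, and C8-C6 rises to a double bond. The reacting atoms N9, C8, C6 and C3 form a ring of four atoms at the transition state.

What would one expect from the structures alone? The forecaster reasoned that a bridging shift through so small a ring is geometrically and orbitally awkward, so the barrier should be large. The forecaster pictured N9 reaching toward C3 with its lone pair, and it thought that the old link to C8 would be released only once that contact was partly made. The forecaster judged that turning the alkynyl amidine into the cumulene should cost energy overall, so the transition state was expected to be late. The forecaster pictured one passage over one saddle, and it expected a path in one stage.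

Two conventions are needed to follow the path. For energies, unless something else is named, an energy here is an electronic energy at B3LYP-D3(BJ)/def2-SVP in the gas phase, and a barrier is counted from the minimum at the reactant end of the path. For the bonds, charges are IAO charges and bond orders are Wiberg bond orders in the IAO basis.

Where do N9 and its two carbon partners stand in the opening part of the stretch? In the calculation, at 25% of the stretch of the path in which the bonds change the electronic energy at B3LYP-D3(BJ)/def2-SVP in the gas phase is 48.7 kcal/mol above the minimum at the reactant end of the path, with N9-C3 at 2.07 Å (bond order 0.21), C8-N9 at 1.49 Å (0.94).

Where along the stretch is the top? The transition state lies at 41% of the stretch of the path in which the bonds change. On its position, the blind forecast that the transition state would be late does not hold: judged by how far the bond changes have come, the transition state is early.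

How high is that top? The path's own summit is a 56.7 kcal/mol barrier in electronic energy above the minimum at the reactant end of the path at B3LYP-D3(BJ)/def2-SVP in the gas phase. Single-point energies on the same geometries yield a 53.9 kcal/mol barrier in electronic energy above the minimum at the reactant end of the path at ωB97M-V/def2-TZVP//B3LYP-D3(BJ)/def2-SVP in the gas phase. The blind forecast of 42.0 kcal/mol for the barrier in electronic energy above the minimum at the reactant end of the path at B3LYP-D3(BJ)/def2-SVP in the gas phase came out 14.7 kcal/mol too low.

What of the sequence of the two nitrogen-carbon bonds? N9-C3 is half changed at 41% of the stretch of the path in which the bonds change, and C8-N9 is half changed at 64% of that stretch. As for the verdict on it, the blind forecast that N9-C3 would change before C8-N9 along the path has the numbers leaning for it: they put N9-C3 ahead, though not by enough on every measure for a firm call.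

How many stages does the passage have? The forecast that the path would run in one stage does not hold: the path runs in two stages through a single transition state, with no minimum between them.

The remaining thing to look at is the product end, where N9 sits on C3 and the distance to C8 tells what is left of the old link. There at 99% of the stretch of the path in which the bonds change the electronic energy at B3LYP-D3(BJ)/def2-SVP in the gas phase is 24.8 kcal/mol above the minimum at the reactant end of the path, with N9-C3 at 1.43 Å (bond order 1.04), C8-N9 at 2.42 Å (0.03).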